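I start with what is drawn: `CO[B:1](OC)[CH2:3]/[CH:8]=[CH:6]\C.FC(F)[CH:4]=[O:9]>>CO[B:1](OC)[O:9][C@H:4](C(F)F)[C@H:6](C)[CH:8]=[CH2:3]`. B1 carries two methoxy groups and is bonded to C3. C3 is a methylene end joined to C8. C8 is double-bonded to C6, and C6 bears a methyl group. In the other partner, C4 bears a difluoromethyl group and is double-bonded to O9.

The step drawn here, read from left to right, is an allylboration of an aldehyde.

I list what must change. Two bonds form: C6-C4 and B1-O9. One breaks: C3-B1. C6-C8 and C4-O9 drop to single bonds, and C8-C3 rises to a double bond. The methyl group stays on C6, and the difluoromethyl group stays on C4. The ring of reacting atoms at the transition state has six atoms, in a boat.

What should happen? The forecaster reasoned that no intermediate would form, so the path should run in one stage. It reasoned that the difluoromethyl group would make C4 a better electrophile. It thought that the methyl group on C6 would resist the forming bond. The forecaster judged that the boat would raise the barrier. The forecaster argued that boron-oxygen coordination could develop at long range with little cost. It expected B1-O9 to change before C6-C4. It reasoned that the activated carbonyl and the strong boron-oxygen bond would pull the transition state early, and that the boat and the methyl group would push it toward the middle. It concluded that the transition state would be central.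

I turn to the calculation. The level is B3LYP-D3(BJ)/def2-SVP in the gas phase and the energies are given in electronic energy, unless something else is named; a barrier is counted from the complex of the two partners. The charges are IAO charges and the bond orders are of Wiberg's kind, in the IAO basis.

Where does the transition state lie? The transition state lies at 47% of the stretch of the path in which the bonds change. I read C6-C4, B1-O9 and C3-B1 here. At 47% of the stretch of the path in which the bonds change the electronic energy at B3LYP-D3(BJ)/def2-SVP in the gas phase is 13.9 kcal/mol above the complex of the two partners, with C6-C4 at 2.36 Å (bond order 0.28), B1-O9 at 1.60 Å (0.64), C3-B1 at 1.76 Å (0.67). As for the place of the saddle point, the blind forecast that the transition state would be central does not hold: the three forming and breaking bonds have made 38% of their change in bond order at the transition state, on average: by that measure (under 40% early, over 60% late) it is early; where it lies on the way, in per cent of the stretch, is another measure.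

What does the climb cost? The calculation puts it at a 17.5 kcal/mol barrier in electronic energy above the complex of the two partners at ωB97M-V/def2-TZVP//B3LYP-D3(BJ)/def2-SVP in the gas phase. Next to it stands a 13.9 kcal/mol barrier in electronic energy above the complex of the two partners at B3LYP-D3(BJ)/def2-SVP in the gas phase. The blind forecast of 17.0 kcal/mol for the barrier in electronic energy above the complex of the two partners at B3LYP-D3(BJ)/def2-SVP in the gas phase was 3.1 kcal/mol too high.

The blind forecast that the path would run in one stage holds: the path runs in one stage.

Do the bonds change together or one after the other? Along the path C3-B1 lags behind B1-O9. The blind forecast that B1-O9 would change before C6-C4 along the path has the numbers leaning for it: they put B1-O9 ahead at the transition state, though not by enough on every measure for a firm call.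

Next I keep my eye on C3-B1. At 98% of the stretch of the path in which the bonds change the electronic energy at B3LYP-D3(BJ)/def2-SVP in the gas phase is 20.5 kcal/mol below the complex of the two partners, with C6-C4 at 1.61 Å (bond order 0.91), B1-O9 at 1.38 Å (1.06), C3-B1 at 2.44 Å (0.08). The point at 98% of that stretch is not the path's end: its energy stands 18.4 kcal/mol above the minimum at the product end of the path. The calculation gives a -38.9 kcal/mol reaction energy in electronic energy between the minima at the two ends of the path at B3LYP-D3(BJ)/def2-SVP in the gas phase.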